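`CC(C)/[CH:4]=[S+:2]/[O-:7].FC(F)C[C:5]#[CH:8]`

Of the two new bonds in this step, which moves first along the path, C4-C8 or O7-C5?

Let us put the whole reaction on the board: `CC(C)/[CH:4]=[S+:2]/[O-:7].FC(F)C[C:5]#[CH:8]>>CC(C)[C@H:4]1[S:2][O:7][C:5](CC(F)F)=[CH:8]1`. As drawn, from left to right, this step is a 1,3-dipolar cycloaddition of a sulfine (a thiocarbonyl oxide) to an alkyne. This sulfine has two forms, and this step starts from the one with the larger group on carbon across from the oxygen; its barrier and reaction energy count from that form alone. To keep the names straight, partner A is `CC(C)/[CH:4]=[S+:2]/[O-:7]`, which bears S2, C4 and O7, and partner B is `[CH:8]#[C:5]CC(F)F`, which bears C5 and C8.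

We start with what the drawing tells us. C4 carries a hydrogen and an isopropyl group and is drawn doubly bonded to S2, and S2 carries O7. On the alkyne, C8 is the terminal carbon with its hydrogen, and C5 carries the methylene group that leads on to the difluoromethyl group. C4 bonds to C8, and O7 bonds to C5. Two bonds form, so a ring closes, and in the product that ring holds five atoms: S2, O7, C5, C8 and C4. In the product, C4-S2 is drawn single and C8-C5 is drawn double.

Now we ask who gives electrons to whom. Two pairings of frontier orbitals are open, one in each direction. The gap from the HOMO of partner A to the LUMO of partner B at B3LYP-D3(BJ)/def2-SVP, 7.3 eV, is larger than the gap from the HOMO of partner B to the LUMO of partner A at B3LYP-D3(BJ)/def2-SVP, 5.9 eV. We need a measure for the electrons and the bonds alike: the bond orders are of Wiberg's kind, in the IAO basis and the charges are IAO charges, at B3LYP-D3(BJ)/def2-SVP. Which way does the charge go? Partner B has given up 0.05 e of charge at the transition state, and partner A has taken up 0.05 e of charge at the transition state.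

Next comes the saddle point itself. How long are the two forming bonds there? The optimised structure has lengths of 2.11 Å for C4-C8 and 2.31 Å for O7-C5 at the transition state, and it carries a single imaginary frequency of 416i cm-1. How far has each bond come? C4-C8 has made 38% of its change in bond order at the transition state, and O7-C5 has made 22% of its change in bond order. In bond orders, the bond order of O7-C5 at the transition state, 0.24, is smaller than that of C4-C8, 0.39. As for our opening question, along the path C4-C8 changes before O7-C5. For the pair of forming bonds, the structure shows a synchronicity of 0.74 at the transition state. And the bonds already there? We read C4-S2 with a bond order of 1.32 at the transition state, C8-C5 with a bond order of 2.48 and S2-O7 with a bond order of 1.14.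

Where does this point lie between the two ends of the path? The saddle point is early, and the two forming bonds have made 30% of their change in bond order on average at the transition state. How many stages does the path take? The path has a single stage.

Only now do we turn to the height, and for that we fix the convention: the setting, unless another is named: electronic energy, ωB97M-V/def2-TZVP//B3LYP-D3(BJ)/def2-SVP, the gas phase, with a barrier measured from the complex of the two partners. For this step the calculation gives a barrier that comes to 24.0 kcal/mol in electronic energy above the complex of the two partners at ωB97M-V/def2-TZVP//B3LYP-D3(BJ)/def2-SVP in the gas phase. What does it cost to bend each partner into shape? The electronic distortion energy of partner A at B3LYP-D3(BJ)/def2-SVP in the gas phase, 13.5 kcal/mol, is larger than that of partner B, 9.4 kcal/mol. Against those costs stands an electronic interaction energy of -15.1 kcal/mol between the two distorted partners at the transition state at B3LYP-D3(BJ)/def2-SVP in the gas phase. The 13.5 kcal/mol of electronic energy to distort partner A, the 9.4 kcal/mol of electronic energy to distort partner B and the electronic interaction energy of -15.1 kcal/mol between them add up to the barrier of 7.8 kcal/mol in electronic energy above the separated molecules at B3LYP-D3(BJ)/def2-SVP in the gas phase.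

Where does the step end? The path closes with a reaction energy that comes to -50.3 kcal/mol in electronic energy between the minima at the two ends of the path at ωB97M-V/def2-TZVP//B3LYP-D3(BJ)/def2-SVP in the gas phase.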